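Look at the two rings side by side and find the one thing that differs. In `C[C:5]1=[CH:7][NH:8]C(=O)C1` a methyl group stands on C5; in `O=C1C[CH:5]=[CH:7][NH:8]1` that position carries a hydrogen. Everything else in the five-membered ring is the same: the carbonyl group, the methylene next to it, N8 with its hydrogen, and the double bond between C5 and C7.

What happens in the step? Here is the labelled reaction of the methyl member: `C[C:5]1=[CH:7][NH:8]C(=O)C1>>C[C@H:5]1CC(=O)[NH+:8]=[C-:7]1`. H7 leaves C7 and lands on the neighbouring C5. In labels, C7-H7 breaks and C5-H7 forms. C5, C7 and H7 make up a ring of three atoms at the transition state. The product is drawn with a negative formal charge on C7 and a positive one on N8.

Where does the varied group sit, then? It sits directly on C5, an atom that receives a new bond. That leaves you with several open questions. How high is the barrier in each member? How far has each of the two bonds to H7 come at the saddle point? Where does the step end in energy?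

Start with the barrier, and note the convention once: energies are given in electronic energy at ωB97M-V/def2-TZVP//B3LYP-D3(BJ)/def2-SVP in the gas phase, unless something else is named, and a barrier is counted from the minimum at the reactant end of the path. At this level of theory, from the hydrogen member to the methyl member the barrier goes down by 1.2 kcal/mol, from 59.6 kcal/mol to 58.4 kcal/mol.

Now to the transition states, and again a convention: by bond order is meant the Wiberg bond order in the IAO basis, at B3LYP-D3(BJ)/def2-SVP. The methyl group stands on C5. Ask about C5-H7 to begin with. For this bond the calculation gives that C5-H7 has made 46% of its change in bond order at the transition state of the methyl member, and C5-H7 has made 45% of its change in bond order at the transition state of the hydrogen member. What about the bond that H7 gives up? At this level C7-H7 has made 50% of its change in bond order at the transition state of the methyl member, and C7-H7 has made 49% of its change in bond order at the transition state of the hydrogen member. Set side by side by the calculation, the two members are about the same in the mean share of their change in bond order that the two forming and breaking bonds have made, the share of its change in bond order that C5-H7 has made, the share of its change in bond order that C7-H7 has made and the synchronicity, all at the transition state. As for the place of the saddle point on the path, the calculation gives that the transition state is central in both members.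

That leaves the far end of the path. Where does each member arrive? At this level, the reaction energy in electronic energy between the minima at the two ends of the path at ωB97M-V/def2-TZVP//B3LYP-D3(BJ)/def2-SVP in the gas phase for the methyl member, 35.4 kcal/mol, is higher than that for the hydrogen member, 33.3 kcal/mol. What comes with the lower barrier in this pair?

In this pair the lower barrier at ωB97M-V/def2-TZVP goes with the higher reaction energy between the minima at the two ends of the path.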